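Look at the structures as drawn, and start with what sits on the reacting atoms: `F/[CH:3]=[CH:2]/[CH2:6][SiH3:4]>>F[C@H:3]([CH:2]=[CH2:6])[SiH3:4]`. On the left, the silyl group hangs on C6, a methylene carbon. C6 is joined to C2, C2 is double-bonded to C3, and C3 carries the fluorine and one hydrogen. On the right, C3 still has its fluorine and hydrogen, but now it also holds the silyl group, and C2 and C6 make up a vinyl group on it. C3 thus carries four different groups.

The step drawn here, read from left to right, is a 1,3-silyl shift of an allylsilane.

Which bonds have to change? Si4-C3 forms and Si4-C6 breaks. C2-C3 drops to a single bond, and C6-C2 rises to a double bond. So silicon has changed carbon partners, and the double bond has changed place.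

Now the questions for today. How high is the barrier? And when you say "the barrier", which of several numbers do you mean? Let us fix our reference: the level is ωB97M-V/def2-TZVP//B3LYP-D3(BJ)/def2-SVP in the gas phase and the energies are given in electronic energy, unless something else is named; a barrier is counted from the reactant at its lowest located minimum.

How high, then? The calculation gives a 53.4 kcal/mol barrier in electronic energy above the reactant at its lowest located minimum at ωB97M-V/def2-TZVP//B3LYP-D3(BJ)/def2-SVP in the gas phase.

Now walk through the kinds of energy. Zero-point energy is the vibrational energy that a molecule keeps even in its lowest vibrational state. Including it, you arrive at a 52.1 kcal/mol barrier in electronic energy with zero-point energy above the reactant at its lowest located minimum at ωB97M-V/def2-TZVP//B3LYP-D3(BJ)/def2-SVP in the gas phase. Next in line, you have a 51.6 kcal/mol barrier in enthalpy above the reactant at its lowest located minimum at ωB97M-V/def2-TZVP//B3LYP-D3(BJ)/def2-SVP in the gas phase. What about free energy? Here you find a 53.2 kcal/mol barrier in free energy (harmonic, 1 atm) above the reactant at its lowest located minimum at ωB97M-V/def2-TZVP//B3LYP-D3(BJ)/def2-SVP in the gas phase. Turn to the low modes, and you read a 53.0 kcal/mol barrier in free energy (low modes after Grimme, 1 atm) above the reactant at its lowest located minimum at ωB97M-V/def2-TZVP//B3LYP-D3(BJ)/def2-SVP in the gas phase. And the standard state? For the harmonic treatment, you get a 53.2 kcal/mol barrier in free energy (harmonic, 1 M) above the reactant at its lowest located minimum at ωB97M-V/def2-TZVP//B3LYP-D3(BJ)/def2-SVP in the gas phase. With the low modes treated as before, you get a 53.0 kcal/mol barrier in free energy (low modes after Grimme, 1 M) above the reactant at its lowest located minimum at ωB97M-V/def2-TZVP//B3LYP-D3(BJ)/def2-SVP in the gas phase.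

What happens if you keep the geometries and change the method? Set side by side, the barrier in electronic energy above the reactant at its lowest located minimum in the gas phase, always with the saddle point and the minima on both sides as optimised at B3LYP-D3(BJ)/def2-SVP, comes to 55.7 kcal/mol at B3LYP-D3(BJ)/def2-SVP, 50.7 kcal/mol at PBE0-D3(BJ)/def2-TZVP, 56.3 kcal/mol at ωB97X-D/6-311+G(d,p), 56.8 kcal/mol at ωB97X-D/def2-SVP and 53.4 kcal/mol at ωB97M-V/def2-TZVP. Now take the method of the geometries as your reference for each of the others. For the first comparison, going from B3LYP-D3(BJ)/def2-SVP to PBE0-D3(BJ)/def2-TZVP//B3LYP-D3(BJ)/def2-SVP, in electronic energy in the gas phase, lowers the barrier, counted from the reactant at its lowest located minimum, by 5.0 kcal/mol. In the second, going from B3LYP-D3(BJ)/def2-SVP to ωB97X-D/def2-SVP//B3LYP-D3(BJ)/def2-SVP, in electronic energy in the gas phase, raises the barrier, counted from the reactant at its lowest located minimum, by 1.1 kcal/mol. In the third, going from B3LYP-D3(BJ)/def2-SVP to ωB97X-D/6-311+G(d,p)//B3LYP-D3(BJ)/def2-SVP, in electronic energy in the gas phase, moves the barrier, counted from the reactant at its lowest located minimum, by 0.6 kcal/mol, which counts as about the same.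

And where does the step lead? The step has a 5.9 kcal/mol reaction energy in electronic energy between the minima at the two ends of the path at ωB97M-V/def2-TZVP//B3LYP-D3(BJ)/def2-SVP in the gas phase. The calculation also gives a 6.7 kcal/mol reaction energy in electronic energy between the minima at the two ends of the path at B3LYP-D3(BJ)/def2-SVP in the gas phase.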